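The groups on the reacting atoms can be read off the drawing: `C=N[CH:2]=[CH2:5].[H]/N=[C:1](/C)[OH:9]>>[H]/N=[C:1](/C)[CH:2](N=C)[CH2:5][OH:9]`. The class of this step gathers steps that start from two molecules, drawn from a public data set and recomputed alike, in each of which, as here, a carbon-carbon bond forms, a carbon-oxygen bond forms, a carbon-oxygen bond breaks and a carbon-carbon double bond becomes a single bond. The class takes in which changing bonds share an atom and leaves out all else in a structure; in size the members go up to 10 non-hydrogen atoms. One molecule, `[CH2:5]=[CH:2]N=C`, is a vinyl group on the nitrogen of a methylene imine. C5 is its methylene end, with two hydrogens. C2 is the inner vinyl carbon, with one hydrogen, and the imine nitrogen stands directly on it. The partner, `[H]/N=[C:1](/C)[OH:9]`, is acetimidic acid. Its central carbon C1 carries a methyl group, the hydroxyl oxygen O9 and a double bond to a nitrogen that bears one hydrogen. Both molecules are open chains with no formal charge. C1-O9 breaks and C1-C2 forms, so C1 now bears C2 in the place of the hydroxyl oxygen. O9-C5 forms, so the methylene end now bears the hydroxyl group. C2-C5 drops to a single bond, and C2 is a saturated carbon with one hydrogen, the imine nitrogen, C1 and C5. The two molecules become one open chain, branched at C2. At the saddle point the reacting atoms form a ring of four atoms: C1, C2, C5 and O9. On geometries from B3LYP-D3(BJ)/def2-SVP throughout: electronic energies in the gas phase, with barriers from the separated molecules. The barrier of this step: 67.8 kcal/mol at M06-2X/def2-TZVP; 66.9 kcal/mol at ωB97M-V/def2-TZVP; the move, -0.9 kcal/mol. Eight of ten of the 179 steps of its class computed alike show a move between -4.1 kcal/mol and -1.7 kcal/mol, with a median of -2.8 kcal/mol: this step lies over the upper end of that span. For a next step of this class computed alike, add the class's median to its barrier at M06-2X/def2-TZVP and allow 1.3 kcal/mol either way for the barrier at ωB97M-V/def2-TZVP: the sum lay that near in eight of ten or more of the steps counted. Left as it stands, this step's 67.8 kcal/mol at M06-2X/def2-TZVP lies 0.9 kcal/mol from its barrier at ωB97M-V/def2-TZVP; once the median is added the distance is 1.9 kcal/mol (the sum: 65.0 kcal/mol): outside the allowance; for this one step adding the median widens the miss. This step is itself among the 179 steps counted.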